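What can be trusted before any energy is known? Only the drawing. The diene `[CH2:4]=[CH:6]/[CH:1]=[CH:3]/F` carries a fluorine on its terminus C3, and its other terminus C4 is a plain methylene end. In the quinone `O=C1C=CC(=O)[C:9](F)=[CH:7]1` the reacting pair C7 and C9 lies between the two carbonyl groups, with a fluorine on C9 and a hydrogen on C7. C4-C9 forms and C3-C7 forms. C6-C1 rises to a double bond, while C4-C6, C1-C3 and C9-C7 each drop to a single bond. The product is `O=C1C=CC(=O)[C@@]2(F)CC=C[C@@H](F)[C@@H]12`. At the saddle point the reacting atoms form a ring of six atoms, endo.

The forecaster reasoned that two carbonyl groups conjugated with the reacting double bond should make the quinone a good acceptor. It thought the fluorine on the diene terminus would dampen reactivity slightly, and that the quaternary fluorinated junction would add some cost. For the reaction energy the forecaster argued that turning two pi bonds into two sigma bonds should release much energy, and that lost conjugation in the quinone ring would temper this.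

Which number is meant by the barrier? A convention is needed: what follows is electronic energy at ωB97M-V/def2-TZVP on geometries from B3LYP-D3(BJ)/def2-SVP in the gas phase wherever nothing else is named, with each barrier counted from the separated molecules. On that footing the saddle point has a barrier in electronic energy above the separated molecules at ωB97M-V/def2-TZVP//B3LYP-D3(BJ)/def2-SVP in the gas phase that comes to 16.1 kcal/mol. The blind forecast of 14.0 kcal/mol for the barrier in electronic energy above the separated molecules at ωB97M-V/def2-TZVP//B3LYP-D3(BJ)/def2-SVP in the gas phase came out 2.1 kcal/mol too low. As for the far side of the step, the blind forecast of -31.0 kcal/mol for the reaction energy in electronic energy between the separate, relaxed molecules of the two sides at ωB97M-V/def2-TZVP//B3LYP-D3(BJ)/def2-SVP in the gas phase came out 15.2 kcal/mol too high.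

What does the kind of energy do to the number? Going from electronic energy to electronic energy with zero-point energy at B3LYP-D3(BJ)/def2-SVP in the gas phase raises the barrier, counted from the separated molecules, by 1.6 kcal/mol. Next in line, going from electronic energy to enthalpy at B3LYP-D3(BJ)/def2-SVP in the gas phase moves the barrier, counted from the separated molecules, by 0.7 kcal/mol, which counts as about the same. The free energy is another matter, and the calculation arrives at a barrier in free energy (harmonic, 1 atm) above the separated molecules at ωB97M-V/def2-TZVP//B3LYP-D3(BJ)/def2-SVP in the gas phase that comes to 31.6 kcal/mol. How are soft vibrations handled? In the treatment after Grimme each vibration's entropy lies between that of a harmonic oscillator and that of a free rotor, closer to the rotor the softer the vibration, while zero-point energy and enthalpy stay harmonic. With it comes a barrier in free energy (low modes after Grimme, 1 atm) above the separated molecules at ωB97M-V/def2-TZVP//B3LYP-D3(BJ)/def2-SVP in the gas phase that comes to 31.9 kcal/mol. The standard state also has a say, giving a barrier in free energy (low modes after Grimme, 1 M) above the separated molecules at ωB97M-V/def2-TZVP//B3LYP-D3(BJ)/def2-SVP in the gas phase that comes to 30.0 kcal/mol.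

And from where is the count taken? The two partners can form a complex, and from there the same saddle point has a barrier in electronic energy above the complex of the two partners at ωB97M-V/def2-TZVP//B3LYP-D3(BJ)/def2-SVP in the gas phase that comes to 18.3 kcal/mol.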